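`[N-:1]=[N+:4]=[O:6].C/[CH:2]=[CH:9]\CC#N>>C[C@@H:2]1[N:1]=[N:4][O:6][C@@H:9]1CC#N`

`[N-:1]=[N+:4]=[O:6].CC(C)/[CH:9]=[CH:2]\C>>CC(C)[C@H:9]1[O:6][N:4]=[N:1][C@H:2]1C`

Read from left to right, both reactions drawn here are of one class: each is a 1,3-dipolar cycloaddition of nitrous oxide to an alkene.

One group is changed between the two structures: C9 bears a cyanomethyl group in the cyanomethyl member and an isopropyl group in the isopropyl member. That group sits directly on a reacting atom: C9 is one end of the alkene double bond and takes a new bond. The cyanomethyl group joins C9 through its methylene carbon, which carries the cyano group; the isopropyl group joins C9 through its central carbon, which carries two methyl groups. The other end of the alkene, C2, bears a methyl group. The partner in both is nitrous oxide, the chain of N1, N4 and O6, with a formal positive charge on N4 and a formal negative charge on N1. In both reactions two bonds form, O6-C9 and N1-C2, and none breaks as drawn. O6-N4 drops to a single bond. C9-C2 drops to a single bond. Each product is a five-membered ring of C2, N1, N4, O6 and C9, with a double bond between the two nitrogens, a methyl group on C2 and the varied group on C9.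

The zero of both barriers is the separated molecules; no lower barrier is named where the two lie within 1.0 kcal/mol; electronic energy and the level B3LYP-D3(BJ)/def2-SVP apply to every barrier here; the geometries come from the gas phase for both media.

In the gas phase the calculation gives 23.3 kcal/mol for the cyanomethyl member and 22.4 kcal/mol for the isopropyl member: the two lie 0.9 kcal/mol apart, too close to call.

In a conductor-like polarizable continuum model of toluene one finds a barrier of 23.7 kcal/mol for the cyanomethyl member and of 22.5 kcal/mol for the isopropyl member: the isopropyl member has the lower barrier, by 1.2 kcal/mol.

The change from the gas phase to the conductor-like model of toluene moves the cyanomethyl member's barrier by +0.4 kcal/mol and the isopropyl member's by +0.1 kcal/mol: the gap (the isopropyl member's barrier less the cyanomethyl member's) goes from -0.9 kcal/mol to -1.2 kcal/mol and so moves by 0.3 kcal/mol.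

Taking the counted pairs of the class together, 214 pairs of 201 reactions, the median size of a barrier's move is 0.2 kcal/mol, that of a gap's move 0.2 kcal/mol; 0.5 kcal/mol or less is the move of eight gaps in ten; where the gap is called in the gas phase, in 120 pairs, the order holds in the conductor-like model of toluene in 114, turns in none and is too close to call in 6; this pair is among those counted.

As for a further pair of this class, take the gap in the gas phase as the estimate of the gap in the conductor-like model of toluene, usually to within 0.5 kcal/mol; a barrier's own median move, 0.2 kcal/mol, does not exceed a gap's 0.2 kcal/mol; how true the continuum model is lies outside these numbers.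

This pair's own move of the gap, 0.3 kcal/mol, lies within the 0.5 kcal/mol that covers eight cases of ten; too close to call in the gas phase, the pair's order is called in the conductor-like model of toluene: the isopropyl member has the lower barrier.

How often such an estimate holds was counted on some computed cases of the class; for further cases it may hold less often.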